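Every reacting atom in this pair can be read off with its substituent. In the azide `N#CC[N:9]=[N+:4]=[N-:5]`, azidoacetonitrile, the chain of three nitrogen atoms runs N9, N4, N5. N9 bears a methylene group, and that methylene group bears a cyano group; N4 stands between the other two nitrogen atoms with a formal positive charge; N5 is the bare end of the chain with a formal negative charge. In the alkyne `CC[C:3]#[C:1]C(=O)OC`, the triple bond joins C3 and C1. C3 bears an ethyl group, and C1 bears a methyl ester group, attached through its carbonyl carbon. Neither alkyne carbon carries a hydrogen atom, so each of the two has one substituent and one partner across the triple bond.

The two molecules join end to end: N9-C3 forms and N5-C1 forms, two new bonds in one reaction step. The reacting atoms N9, N4, N5, C1 and C3 make up a ring of five atoms at the transition state. As drawn, no bond breaks: N9-N4, N4-N5 and C3-C1 all remain as bonds of the new ring.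

The product `CC[c:3]1[c:1](C(=O)OC)[n:5][n:4][n:9]1CC#N` is a triazole whose ring runs N9, N4, N5, C1, C3 and back to N9. The cyanomethyl group stays on N9, which is now a ring nitrogen between N4 and C3. The ethyl group stays on C3, and the methyl ester group stays on C1, next to N5. The ethyl and ester groups thus stand on neighbouring ring carbons, and N4 and N5 carry no substituent. The cyano group and the ester group are drawn unchanged on both sides of the reaction, and the formal charges of the azide are gone from the product.

As drawn, this reaction is a 1,3-dipolar cycloaddition of an azide to an alkyne; a card of that class is counted over 56 such reactions that we have computed ourselves, each with a path that joins its two ends; all of them pair an azide with an internal alkyne or ethyne. The level is ωB97M-V/def2-TZVP//B3LYP-D3(BJ)/def2-SVP in the gas phase, the energies are electronic, and a barrier counts from the separated molecules. Eight of ten barriers of the card lie between 15.1 kcal/mol and 21.6 kcal/mol; the median is 20.0 kcal/mol. How far such an estimate carries, the members show: left out in turn and given the median of the others, they are missed by 2.0 kcal/mol on the mean; for 75% of them the estimate lies within two kcal/mol. This reaction's own estimate, made without it, is 20.0 kcal/mol. Calculated, the barrier is 17.5 kcal/mol. This barrier lies inside the span in which eight of ten of the card's barriers lie. The estimate came out 2.5 kcal/mol too high, a miss about as large as the card's mean error of 2.0 kcal/mol. At the saddle point, for N9-C3 eight of ten of the card's reactions have 2.15 Å to 2.30 Å, the card estimates 2.23 Å, and the calculation gives 2.16 Å; for N5-C1 eight of ten of the card's reactions have 2.12 Å to 2.25 Å, the card estimates 2.16 Å, and the calculation gives 2.23 Å. By how far its bonds have changed, this is an early transition state.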